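`COC(OC)[C:5](=[CH2:8])[N-:2][N+:3]#[C:9]c1ccccc1`

C9-C8, N2-C5, C9-N3, C5-C8: which of these bonds have to be made and which have to be broken in `COC(OC)[C:5](=[CH2:8])[N-:2][N+:3]#[C:9]c1ccccc1>>COC(OC)[C:5]1=[N:2][N:3]=[C:9](c2ccccc2)[CH2:8]1`?

As drawn, from left to right, this step is a 1,5-electrocyclisation of an N-vinyl nitrile imine.

What does the reactant hold? Its reacting part is an open chain of five atoms, running C8, C5, N2, N3, C9. C8 is a methylene end, doubly bonded to C5. C5 carries a dimethoxymethyl group and is singly bonded to N2. N2 bears a negative formal charge and is singly bonded to N3. N3 bears a positive formal charge and is triply bonded to C9. C9 carries a phenyl ring. The two formal charges stand on neighbouring nitrogens, and the molecule as a whole is neutral.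

Which bond has to be made? C8 and C9 are the two ends of the chain, and they share no bond in the reactant. C9-C8 forms, and it is the one new bond of this step.

Which bond has to be broken? None comes apart: every pair of atoms bonded in the reactant is still bonded in the product.

What becomes of the remaining bonds of the chain? N2-C5 rises to a double bond. C5-C8 drops to a single bond. C9-N3 drops from a triple to a double bond. N2-N3 is drawn as a single bond on both sides.

Does anything move beyond these bonds? No hydrogen changes its place: C8 has two hydrogens on both sides. The bonds of the dimethoxymethyl group and of the phenyl ring stand as drawn on both sides.

What is new in the product? A ring of five atoms has closed, with its two nitrogens side by side, and the formal charges are gone. C8 is now a ring methylene bonded to both C5 and C9.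

In this class one molecule passes through the saddle point; level, geometries and harmonic frequencies: B3LYP-D3(BJ)/def2-SVP; an ideal gas, 298.15 K, 1 atm; barriers count from the reactant at its lowest located minimum.

A Gibbs free energy of activation adds to the electronic barrier the changes in zero-point energy, thermal enthalpy and, times minus the temperature, entropy.

A correction of +0.8 kcal/mol leads from 17.5 kcal/mol in electronic energy to 18.3 kcal/mol in free energy.

One molecule keeps its translation and nearly all its rotation: the entropy term alone comes to +2.1 kcal/mol.

99 reactions counted for the class: a median correction of +0.7 kcal/mol, four in five between -0.1 kcal/mol and +1.2 kcal/mol; here it lies inside that range.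

For a further reaction of the class: its electronic barrier plus 0.7 kcal/mol, margin 0.8 kcal/mol: enough in at least four of five counted reactions.

Here: 18.2 kcal/mol by the sum, 18.3 kcal/mol by the calculation: 0.1 kcal/mol apart, inside the margin.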